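`CC(=O)/[CH:3]=[CH:7]/[CH:1]=[CH2:9].C/[N:2]=[CH:8]/c1ccoc1`

Six atoms form the ring in which the bonds change: C9, C1, C7, C3, N2 and C8, in the labels of `CC(=O)/[CH:3]=[CH:7]/[CH:1]=[CH2:9].C/[N:2]=[CH:8]/c1ccoc1>>CC(=O)[C@@H:3]1[CH:7]=[CH:1][CH2:9][C@H:8](c2ccoc2)[N:2]1C`.

As drawn, from left to right, this step is a hetero-Diels-Alder reaction of a diene with a heterodienophile.

Read from the drawing, C9-C8 forms and C3-N2 forms. C8-N2 drops to a single bond, C9-C1 and C7-C3 each drop to a single bond, and C1-C7 rises to a double bond. The calculated transition state is endo. Two things stay open: how high is the barrier of this step, and how much does that height depend on the way it is quoted?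

How high, then? What follows uses the setting, unless another is named: electronic energy, ωB97M-V/def2-TZVP//B3LYP-D3(BJ)/def2-SVP, the gas phase, with a barrier measured from the separated molecules. For the saddle point, the calculation gives a barrier of 25.2 kcal/mol in electronic energy above the separated molecules at ωB97M-V/def2-TZVP//B3LYP-D3(BJ)/def2-SVP in the gas phase.

Does the number stay put when the kind of energy changes? Zero-point energy is the vibrational energy that a molecule retains even in its lowest state. Counting it in, the calculation arrives at a barrier of 27.1 kcal/mol in electronic energy with zero-point energy above the separated molecules at ωB97M-V/def2-TZVP//B3LYP-D3(BJ)/def2-SVP in the gas phase. Going from electronic energy to electronic energy with zero-point energy at B3LYP-D3(BJ)/def2-SVP in the gas phase raises the barrier, counted from the separated molecules, by 1.9 kcal/mol. The next kind is enthalpy, with a barrier of 26.1 kcal/mol in enthalpy above the separated molecules at ωB97M-V/def2-TZVP//B3LYP-D3(BJ)/def2-SVP in the gas phase. Going from electronic energy to enthalpy at B3LYP-D3(BJ)/def2-SVP in the gas phase moves the barrier, counted from the separated molecules, by 0.9 kcal/mol: the two values count as about the same.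

What does free energy make of the same saddle point? The harmonic treatment comes next, with a barrier of 41.5 kcal/mol in free energy (harmonic, 1 atm) above the separated molecules at ωB97M-V/def2-TZVP//B3LYP-D3(BJ)/def2-SVP in the gas phase. Going from electronic energy to free energy (harmonic, 1 atm) at B3LYP-D3(BJ)/def2-SVP in the gas phase raises the barrier, counted from the separated molecules, by 16.3 kcal/mol. Grimme's treatment of the low modes yields a barrier of 42.1 kcal/mol in free energy (low modes after Grimme, 1 atm) above the separated molecules at ωB97M-V/def2-TZVP//B3LYP-D3(BJ)/def2-SVP in the gas phase. Going from electronic energy to free energy (low modes after Grimme, 1 atm) at B3LYP-D3(BJ)/def2-SVP in the gas phase raises the barrier, counted from the separated molecules, by 16.9 kcal/mol.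

Does the standard state matter? With the molar standard state, the harmonic treatment stands at a barrier of 39.6 kcal/mol in free energy (harmonic, 1 M) above the separated molecules at ωB97M-V/def2-TZVP//B3LYP-D3(BJ)/def2-SVP in the gas phase. Going from electronic energy to free energy (harmonic, 1 M) at B3LYP-D3(BJ)/def2-SVP in the gas phase raises the barrier, counted from the separated molecules, by 14.4 kcal/mol. The treatment after Grimme stands at a barrier of 40.2 kcal/mol in free energy (low modes after Grimme, 1 M) above the separated molecules at ωB97M-V/def2-TZVP//B3LYP-D3(BJ)/def2-SVP in the gas phase. Going from electronic energy to free energy (low modes after Grimme, 1 M) at B3LYP-D3(BJ)/def2-SVP in the gas phase raises the barrier, counted from the separated molecules, by 15.0 kcal/mol.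

What if the structures stay and the method changes? Keeping the structures of the saddle point and of the minima on both sides as B3LYP-D3(BJ)/def2-SVP gave them, the barrier in electronic energy above the separated molecules in the gas phase is 20.2 kcal/mol at B3LYP-D3(BJ)/def2-SVP, 17.4 kcal/mol at PBE0-D3(BJ)/def2-SVP, 21.2 kcal/mol at PBE0-D3(BJ)/def2-TZVP, 27.1 kcal/mol at ωB97X-D/def2-TZVP and 25.2 kcal/mol at ωB97M-V/def2-TZVP. Against the geometry's own level, going from B3LYP-D3(BJ)/def2-SVP to PBE0-D3(BJ)/def2-SVP//B3LYP-D3(BJ)/def2-SVP, in electronic energy in the gas phase, lowers the barrier, counted from the separated molecules, by 2.8 kcal/mol. In the same comparison, going from B3LYP-D3(BJ)/def2-SVP to ωB97X-D/def2-TZVP//B3LYP-D3(BJ)/def2-SVP, in electronic energy in the gas phase, raises the barrier, counted from the separated molecules, by 6.9 kcal/mol.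

What does a continuum medium around the molecules do to the barrier? Four continuum treatments remain. In the first, going from the gas phase to a conductor-like polarizable continuum model of acetonitrile at B3LYP-D3(BJ)/def2-SVP, in electronic energy, raises the barrier, counted from the separated molecules, by 2.2 kcal/mol. In the second, going from the gas phase to the SMD (solvation model based on density) continuum model of acetonitrile at B3LYP-D3(BJ)/def2-SVP, in electronic energy, raises the barrier, counted from the separated molecules, by 1.8 kcal/mol. In the third, going from the gas phase to a conductor-like polarizable continuum model of toluene at B3LYP-D3(BJ)/def2-SVP, in electronic energy, raises the barrier, counted from the separated molecules, by 1.2 kcal/mol. In the fourth, going from the gas phase to the SMD (solvation model based on density) continuum model of toluene at B3LYP-D3(BJ)/def2-SVP, in electronic energy, raises the barrier, counted from the separated molecules, by 1.5 kcal/mol.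

Where does the step lead? The step has a reaction energy of -16.1 kcal/mol in electronic energy between the minima at the two ends of the path at B3LYP-D3(BJ)/def2-SVP in the gas phase. The step ends with a reaction energy of -20.1 kcal/mol in electronic energy between the minima at the two ends of the path at ωB97M-V/def2-TZVP//B3LYP-D3(BJ)/def2-SVP in the gas phase.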